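`COC(=O)c1cccc[c:1]1[O:2][C:8](SC)=[S:9]>>COC(=O)c1cccc[c:1]1[S:9][C:8](SC)=[O:2]`

`CS[C:8](=[S:9])[O:2][c:1]1ccccc1-c1ccc(Br)cc1>>CS[C:8]([S:9][c:1]1ccccc1-c1ccc(Br)cc1)=[O:2]`

Each of the two reactions drawn here, read from left to right, is a 1,3 shift of an aryl group from oxygen to sulfur in O-aryl thiono compounds.

One swap separates the two structures: the ring carbon next to C1 bears a methoxycarbonyl group in the methoxycarbonyl member and a 4-bromophenyl group in the 4-bromophenyl member. Note for later: that is the whole difference between the drawings. Each reactant has a benzene ring whose C1 carries O2. O2 is bonded to C8, and C8 has a double bond to S9 and also carries a methylthio group. The bond changes are the same in both members. C1-S9 forms and C1-O2 breaks, so the substituted ring passes from O2 to S9. O2-C8 rises to a double bond and C8-S9 drops to a single bond. The methylthio group stays on C8. The changed group is on none of the labelled atoms: it stands one bond from C1, the ring carbon that trades O2 for S9, and none of its own bonds change. Products: C8 is now a carbonyl carbon, double-bonded to O2 and bearing two sulfur atoms, S9 and the methylthio sulfur. S9 links C8 to the ring at C1. The methoxycarbonyl group and the 4-bromophenyl group each stay where they were, beside C1.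

A gap is called only where it is larger than 1.0 kcal/mol; for either member a barrier is the height above the reactant at its lowest located minimum; the kind of energy and the medium stay the same throughout: electronic energy, in the gas phase; the geometries come from B3LYP-D3(BJ)/def2-SVP for both levels.

The barriers at B3LYP-D3(BJ)/def2-SVP are 39.6 kcal/mol for the methoxycarbonyl member and 40.8 kcal/mol for the 4-bromophenyl member: the methoxycarbonyl member has the lower barrier, by 1.2 kcal/mol.

At ωB97M-V/def2-TZVP, the methoxycarbonyl member has a barrier of 39.8 kcal/mol and the 4-bromophenyl member one of 42.5 kcal/mol; the gap is 2.7 kcal/mol, and the lower barrier is the methoxycarbonyl member's.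

Going from B3LYP-D3(BJ)/def2-SVP to ωB97M-V/def2-TZVP, the barrier of the methoxycarbonyl member moves by +0.2 kcal/mol, that of the 4-bromophenyl member by +1.7 kcal/mol: the gap (the 4-bromophenyl member's barrier less the methoxycarbonyl member's) goes from +1.2 kcal/mol to +2.7 kcal/mol and so moves by 1.5 kcal/mol.

Taking the counted pairs of the class together, 160 pairs of 145 reactions, by size, the median move is 1.7 kcal/mol for a barrier and 0.2 kcal/mol for a gap, and eight gaps of ten move by 0.4 kcal/mol or less; of the 41 pairs whose gap is called at B3LYP-D3(BJ)/def2-SVP, the order at ωB97M-V/def2-TZVP is the same in 33, the reverse in none and too close to call in 8; this pair is one of those counted.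

As for a further pair of this class, the gap at B3LYP-D3(BJ)/def2-SVP carries over to ωB97M-V/def2-TZVP as it is, within 0.4 kcal/mol in eight cases of ten; a barrier by itself moves by 1.7 kcal/mol in the median, at least twice as far as a gap (0.2 kcal/mol); the 0.4 kcal/mol comes from the spread of the gaps' moves and says nothing of the error of either level.

Worked on this pair: a move of 1.5 kcal/mol, beyond the allowance of 0.4 kcal/mol; the order of the two holds, with the methoxycarbonyl member the lower at B3LYP-D3(BJ)/def2-SVP as at ωB97M-V/def2-TZVP.

How often such an estimate holds was counted on some computed cases of the class; for further cases it may hold less often.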